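`C[C@@:3]1([C:9](=O)c2c(F)c(F)c(F)c(F)c2F)[CH:6]=[CH:2][CH:1]=[CH:5]1`

Notes to self on this step, starting from what sits where. C3 carries a methyl group and the carbonyl carbon C9, and C9 carries the oxygen and a pentafluorophenyl ring, so C3 has four carbon neighbours and no hydrogen. Its ring neighbours C5 and C6 each carry one hydrogen, and so do C1 and C2, which complete the ring. The ring as drawn has five members and two carbon-carbon double bonds, and its fifth member is the quaternary carbon.

The reaction as drawn: `C[C@@:3]1([C:9](=O)c2c(F)c(F)c(F)c(F)c2F)[CH:6]=[CH:2][CH:1]=[CH:5]1>>C[C:3]1=[CH:5][CH:1]=[CH:2][C@H:6]1[C:9](=O)c1c(F)c(F)c(F)c(F)c1F`.

Now read across the arrow. The methyl group stays on C3, while C9 ends up on C6, which also holds on to its hydrogen. C9-C3 breaks and C9-C6 forms in the same step, and the whole acyl group travels to the adjacent ring carbon. C9 has its oxygen and its fluorinated ring on both sides of the arrow. C5, C1, C2 and C6 each hold the same hydrogen on both sides too, so the acyl group is the one group that changes place.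

The ring has to rearrange its double bonds to match. C6-C2 drops to a single bond and C1-C5 drops to a single bond, while C3-C5 rises to a double bond and C2-C1 rises to a double bond. The product is again a cyclopentadiene, now with the methyl group on a double-bond carbon. C3 has a stereo mark in the reactant but is not a stereocentre, since only the labels tell its two ring branches apart; C6 is drawn as a stereocentre in the product.

What does this shift cost?

No structure was relaxed in a solvent: each number there rests on single points at the gas-phase geometries and is set against the gas phase; energies are electronic, at B3LYP-D3(BJ)/def2-SVP, the barrier counted from the minimum at the reactant end of the path; 0.5 kcal/mol or less counts as about the same. For the shift of C9 from C3 to C6 the calculation finds a barrier of 18.1 kcal/mol in the gas phase. In the conductor-like model acetonitrile leaves the barrier unchanged to the tenth of a kcal/mol and toluene leaves it unchanged to the tenth of a kcal/mol: both count as about the same as in the gas phase. In SMD acetonitrile lowers the barrier by 0.1 kcal/mol and toluene leaves it unchanged to the tenth of a kcal/mol: both count as about the same as in the gas phase. Which of the two continuum models is used, the conductor-like one or SMD, moves the barrier by no more than 0.5 kcal/mol for either solvent. By charge is meant the IAO charge. The labelled atoms are the ring carbons C1, C2, C3, C5 and C6 and the carbonyl carbon C9: C9-C3 breaks, C9-C6 forms, C3-C5 rises to a double bond, C2-C1 rises to a double bond, C6-C2 drops to a single bond and C1-C5 drops to a single bond. At the transition state the labelled atoms bear about as much charge, signs aside, as at the reactant end of the path. Take 100 steps computed alike whose labelled atoms bear about as much charge, signs aside, at the transition state: acetonitrile in the conductor-like model lowers the barrier in 46 of them, leaves it about the same in 36 and raises it in 18; this step is among the 36 with about the same barrier; in SMD acetonitrile leaves this step's barrier about the same.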